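`Fc1ccc(-[c:9]2[n:6][n:2][cH:10][n:7][n:11]2)cc1.[CH:4]#[CH:5]`

The bonds to be made are C9-C4 and C10-C5, and you can read them off this reaction: `Fc1ccc(-[c:9]2[n:6][n:2][cH:10][n:7][n:11]2)cc1.[CH:4]#[CH:5]>>Fc1ccc([C@@:9]23[N:6]=[N:2][C@@H:10]([N:7]=[N:11]2)[CH:5]=[CH:4]3)cc1`.

The step drawn here, read from left to right, is a Diels-Alder reaction of an azine with an alkyne.

What are you looking at on the left? The azine is a six-membered ring that runs C9, N6, N2, C10, N7, N11 and back to C9, with its four nitrogen atoms in two adjacent pairs. C9 carries a phenyl ring with a fluorine atom para to the point of attachment, and C10 carries a hydrogen atom. The alkyne is acetylene: C4 and C5 are joined by a triple bond, with one hydrogen atom on each carbon.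

Which bond breaks outright? None does. What changes, then, among the bonds already there? In the azine ring, C9-N6, C9-N11, N2-C10 and N7-C10 each drop to a single bond, while N6-N2 and N11-N7 each rise to a double bond. C4-C5 is a double bond in the product.

And what is new in the product? You now have a bicycle: C9 and C10 are bridgeheads linked by three two-atom bridges, N6-N2, N11-N7 and C4-C5. C9 bears C4, N6, N11 and the fluorophenyl ring, and C10 bears C5, N2, N7 and its hydrogen atom.

Measured from the separated molecules, the two barriers share one level, B3LYP-D3(BJ)/def2-SVP in the gas phase, which also gave geometries and harmonic frequencies; in this class two molecules meet at the saddle point.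

At absolute zero the vibrations still hold energy, the zero-point energy; its change up to the saddle point corrects the electronic barrier.

The correction of +1.0 kcal/mol carries this step's electronic barrier, 14.6 kcal/mol, to the barrier with zero-point energy, 15.6 kcal/mol.

Among 182 steps of this class the correction runs from +0.8 kcal/mol to +1.5 kcal/mol in four cases of five, with +1.1 kcal/mol as its median; the step told here lies inside that range.

A margin of 0.4 kcal/mol around the electronic barrier plus 1.1 kcal/mol took in at least four in five of these steps: keep it for a further step.

This step's own sum, 15.7 kcal/mol, misses the computed 15.6 kcal/mol by 0.1 kcal/mol: inside the margin.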